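Look first at what sits on the two reacting carbons in `Fc1cc(F)cc([C@@H:9]2[CH:5]=[CH:11][CH2:7][CH:4]=[CH:1]2)c1>>Fc1cc(F)cc(-[c:9]2[cH:5][cH:11][cH:7][cH:4][cH:1]2)c1.[H][H]`: C9 carries H9 and a phenyl ring with two fluorines, both meta to the link between the rings, while C7 carries H7 and one further hydrogen. The step drawn here, read from left to right, is a loss of dihydrogen from a cyclohexa-1,4-diene to an arene. The starting material has a six-membered carbon ring. Its double bonds are C5-C11 and C4-C1, and they join the two saturated carbons, C9 and C7, which face each other across the ring; C5 and C1 flank C9, and C11 and C4 flank C7. The products are dihydrogen and two linked arene rings, with a single bond from C9 to the difluorophenyl ring. The C9-H9 and C7-H7 bonds break, and the H9-H7 bond forms. C9-C5, C9-C1, C11-C7 and C7-C4, drawn single in the diene, gain double-bond character, and C5-C11 and C4-C1 lose double-bond character. In the new arene, all six ring bonds are drawn alike; C9 ends with no hydrogen on it and C7 with one. Every barrier here is an electronic energy at B3LYP-D3(BJ)/def2-SVP; every structure stays as optimised in the gas phase; a solvent model changes the energy alone; barriers are heights above the reactant at its lowest located minimum. This step's barrier is 45.4 kcal/mol in the gas phase and 45.1 kcal/mol in a conductor-like polarizable continuum model of acetonitrile; the shift with the change of medium is -0.3 kcal/mol. Across the 117 steps counted in this class, the shift of the barrier has -0.3 kcal/mol as its median and -0.5 kcal/mol to -0.1 kcal/mol as the span of eight in ten; this step, itself counted, lies within that span. As for a further step of this class, the estimate of the barrier in the conductor-like model of acetonitrile is the value in the gas phase less 0.3 kcal/mol; that estimate has a margin of 0.2 kcal/mol (so far does the span reach from its median); the margin is as wide as the shift scatters in the class and says nothing of a model's accuracy; the margin of this class is larger than half of its median shift (0.2 kcal/mol against 0.3 kcal/mol): in eight of ten counted steps the barrier shifts the same way, by -0.5 kcal/mol at one end and -0.1 kcal/mol at the other. Put to this step, the rule gives 45.4 kcal/mol less 0.3 kcal/mol, or 45.1 kcal/mol: to the tenth the barrier computed in the conductor-like model of acetonitrile; the barrier in the gas phase, left as it is, lies 0.3 kcal/mol from the value computed in the conductor-like model of acetonitrile.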